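I begin with what the forecaster had. It saw the structures, the bonds that change, the level, the medium and what was asked. It saw no number from the calculation. I put the step down as drawn: `c1c2[nH]c3c(c2ccc1)[c:7]([O-:1])c(c1c3[nH]c2ccccc12)C#N.c1c(ccc([CH2:2][Br:4])c1)F>>c1c([CH2:2][O:1][c:7]2c(C#N)c3c(c4[nH]c5ccccc5c24)[nH]c2c3cccc2)ccc(c1)F.[Br-:4]`.

In kind, the step is a substitution of halide by an aryloxide.

I read the drawing. O1 bears the formal negative charge and is bonded to C7, a ring carbon. The carbon next to C7 carries the cyano group. That ring belongs to a fused framework with two ring nitrogens. C2 is the methylene carbon of the fluorobenzyl bromide, bonded to Br4 and to the fluorinated ring. O1-C2 forms and C2-Br4 breaks. The second product is bromide.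

Now the forecast. The forecaster pictured a single concerted displacement. The forecaster reasoned that the charge on O1 would be spread into the ring by the cyano group and across the fused framework. The forecaster judged that this would make the oxygen a weak, soft donor. The forecaster argued that the aryl ring should help at the benzylic carbon, and that bromide would be an excellent leaving group. The forecaster concluded that the barrier should stand above that of a simple phenoxide. The forecaster reasoned that a weak nucleophile would make the reaction less exothermic, so the transition state should be somewhat late. The forecaster expected strong stretching of the carbon-bromine bond there. The forecaster guessed one figure for the barrier and one length each for O1-C2 and C2-Br4.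

I turn to the calculation.

The energies and geometries were obtained with OrbMol v2 (a neural network potential). Barriers count from the two partners' complex, as gas-phase electronic energy, save where noted.

How high is the climb? The calculation finds a 19.1 kcal/mol barrier. The blind guess of 15.0 kcal/mol for the barrier turned out 4.1 kcal/mol too low. The path was traced from a single starting conformer.

Next, charge and bonding at the transition state. Charges and Wiberg bond orders come from GFN2-xTB. The substrate has given up charge at the saddle point, and the fluorobenzyl bromide has taken up charge at the transition state. The bonds I care about carry an O1-C2 bond order of 0.38 in the transition state, a C2-Br4 bond order of 0.37 and a C7-O1 bond order of 1.29.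

Now the lengths, one bond at a time. For the new bond, the computation shows O1-C2 of length 1.46 Å at the path's product end. Beside it stands O1-C2 at 1.96 Å in the transition structure. The forecast of 2.00 Å for O1-C2 lay 0.04 Å too long.

That leaves the breaking bond. I begin with a C2-Br4 distance of 1.98 Å at the path's start. The second picture has C2-Br4 at 2.62 Å in the transition state. The forecast of 2.40 Å for C2-Br4 lay 0.22 Å too short. The potential was fitted to ωB97M-V with def2-TZVPD.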